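Problem. The reaction is `C[C:8](=O)[NH:4][N:3](C)[OH:5]>>[H]/[N:4]=[N:3]\C.C[C:8](=O)[OH:5]`: one reactant, `CC(=O)NN(C)O`, gives two products, `[H]/N=N\C` and `CC(=O)O`. How high is the barrier, and what is the reaction energy? The convention of the answer: barriers are counted from the reactant as the data set optimised it on its own; unless something else is named they are given in electronic energy, in the gas phase, at B3LYP-D3/TZVP. The RGD1 data set gives the energies, at B3LYP-D3/TZVP; ours, on the set's geometries, are the bond orders and charges, at B3LYP-D3(BJ)/def2-SVP; the set assigned the saddle point to this reaction with a trained classifier, and it reports no path followed from it at a DFT level.

Solution. What has to be known at the start is which bonds change, and that can be read off the structures as drawn. In the reactant, the carbonyl carbon C8 is bonded to N4, N4 is bonded to N3, and N3 bears a methyl group and the hydroxyl oxygen O5. In the products, C8 and O5 belong to the acid, while N4 and N3 belong to the diazene. So C8-O5 forms, N4-C8 breaks and N3-O5 breaks, and N3-N4 rises to a double bond. Each hydrogen has the same neighbour on both sides: the one on O5 is the acid hydrogen of the product, the one on N4 is the diazene hydrogen. The four atoms C8, N4, N3 and O5 make up a ring of four at the transition state.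

What would such a ring cost? The forecaster reasoned that a four-membered ring with two breaking bonds and one forming bond would align the oxygen poorly for attack on the carbonyl carbon. It reasoned that the amide bond should not come apart for nothing, since the lone pair of N4 was thought to stabilise the carbonyl group. Against that, the forecaster judged the nitrogen-oxygen bond weak, and it expected the emerging multiple bond between the nitrogens to take something off the barrier. The calculation gives a barrier of 43.6 kcal/mol in electronic energy at B3LYP-D3/TZVP in the gas phase (above the reactant as the data set optimised it on its own). On the height of the barrier: the blind forecast of 36.0 kcal/mol for the barrier in electronic energy at B3LYP-D3/TZVP in the gas phase (above the reactant as the data set optimised it on its own) lies 7.6 kcal/mol under the calculated value.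

Where do the two oxygen contacts stand at the saddle point? The forecaster expected the new carbon-oxygen bond to be long and only partly made, because the carbonyl carbon would only need to be approached toward a tetrahedral-like shape. It expected the nitrogen-oxygen bond to be stretched moderately, with its breaking assisted by the growing bond between the nitrogens. The geometry of the calculation shows 2.01 Å for C8-O5 and 1.59 Å for N4-C8 and 2.12 Å for N3-O5 at the transition state. On the forming bond: the forecast of 1.90 Å for C8-O5 is 0.11 Å shorter than the calculated value and counts as a hit. On the breaking bond to oxygen: the forecast of 1.75 Å for N3-O5 is 0.37 Å shorter than the calculated value.

Do lengths alone say how much bonding is left? A sceptic asks for bond orders, and for what the term means here: charges are IAO charges and bond orders are Wiberg bond orders in the IAO basis, at B3LYP-D3(BJ)/def2-SVP on the data set's geometries. The calculation gives C8-O5 with a bond order of 0.34 at the transition state, N3-O5 with a bond order of 0.35 and N4-C8 with a bond order of 0.74. On the two breaking bonds: the bond order of N4-C8 at the transition state, 0.74, is larger than that of N3-O5, 0.35. As shares of each bond's own change: N3-O5 stands at 65% of its change in bond order at the transition state, and N4-C8 stands at 39% of its change in bond order. For the forming bond, C8-O5 stands at 31% of its change in bond order. What of the bond between the nitrogens? There the calculation finds N3-N4 with a bond order of 1.56. How evenly the changes are spread is put into one figure, a synchronicity of 0.78 at the transition state.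

Where has the charge gone in this ring? The calculation gives O5 with a charge of -0.68 e at the transition state and C8 with a charge of 0.49 e.

What remains is the balance between the two sides. For it the calculation gives a reaction energy in electronic energy at B3LYP-D3/TZVP in the gas phase (between the molecules of the two sides, each as the data set optimised it on its own) that comes to -6.7 kcal/mol. For the way back, the calculation gives a reverse barrier in electronic energy at B3LYP-D3/TZVP in the gas phase (above the separate products, each as the data set optimised it on its own) that comes to 50.3 kcal/mol.

Answer: a barrier of 43.6 kcal/mol in electronic energy at B3LYP-D3/TZVP in the gas phase (above the reactant as the data set optimised it on its own); a reaction energy of -6.7 kcal/mol in electronic energy at B3LYP-D3/TZVP in the gas phase (between the molecules of the two sides, each as the data set optimised it on its own).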